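Look at what sits on the reacting atoms in this reaction: `[CH:4]#[N+:5][O-:9].C[C:8]1=[CH:1]CCC1=O>>C[C@@:8]12C(=O)CC[C@@H:1]1[O:9][N:5]=[CH:4]2`. As drawn, from left to right, this step is a 1,3-dipolar cycloaddition of a nitrile oxide to an alkene. What is on the left? The small molecule, `[CH:4]#[N+:5][O-:9]`, has one hydrogen on C4, and C4 is triple-bonded to N5; N5 carries a formal plus charge and O9 a formal minus charge. Its partner, `C[C:8]1=[CH:1]CCC1=O`, is a five-membered carbon ring holding a ketone, with a double bond between C8 and C1. C8 carries a methyl group and is bonded directly to the carbonyl carbon. C1 carries one hydrogen and is bonded to a ring methylene group. And on the right? The product, `C[C@:8]12[CH:4]=[N:5][O:9][C@H:1]1CCC2=O`, has two five-membered rings sharing the bond C8-C1: the carbon ring with its ketone, and a new ring of C8, C4, N5, O9 and C1. Which bonds are new? C4-C8 forms, and O9-C1 forms. Which are gone? C8-C1 drops to a single bond, and C4-N5 is drawn as a double bond on the product side. The product carries no formal charges. Count the neighbours: C8 now has four carbons around it, and C1 has O9, two carbons and a hydrogen. The comparison is of electronic energies in the gas phase; only the level of the energy changes: the geometries are those of B3LYP-D3(BJ)/def2-SVP; each reaction energy is taken between the separate, relaxed molecules of the two sides. This step's reaction energy is -30.8 kcal/mol at B3LYP/def2-SVP and -37.2 kcal/mol at B3LYP-D3(BJ)/def2-SVP; that is a shift of -6.4 kcal/mol. Within the class, over 1,539 counted steps, the same change of level shifts the reaction energy by -7.3 kcal/mol in the median, by -8.8 kcal/mol to -5.9 kcal/mol in eight of ten; this step is among those counted and lies inside that span. As to a further step of the class, the estimate of the reaction energy at B3LYP-D3(BJ)/def2-SVP is the value at B3LYP/def2-SVP less 7.3 kcal/mol, usually to within 1.5 kcal/mol, as far as that span reaches from the median; the margin is on the shift between the two levels alone, not on how accurate either level is. This step by the rule: -30.8 kcal/mol less 7.3 kcal/mol comes to -38.1 kcal/mol, where B3LYP-D3(BJ)/def2-SVP gives -37.2 kcal/mol; 0.9 kcal/mol apart, inside the margin.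

How often such an estimate holds was counted on some computed cases of the class; for further cases it may hold less often.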